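Start with the ring as drawn. `C[CH2:3][c:6]1[n:2][o:9][c:5](=O)[o:1]1` is a five-membered ring made of C6, N2, O9, C5 and O1. C6 carries the ethyl group through its methylene carbon C3, C5 carries the exocyclic carbonyl oxygen, and N2 is bonded to O9, the one nitrogen-oxygen link in the ring. The products are the isocyanate `C[CH2:3][N:2]=[C:6]=[O:1]` and carbon dioxide, `O=[C:5]=[O:9]`. To get there, N2-O9, C5-O1 and C3-C6 all break, and a new bond C3-N2 forms. So three bonds are lost and one is made in the same step, and both C6-O1 and O9-C5 rise to a double bond.

The forecaster reasoned that N2-O9 was the weakest bond in the ring and that stretching it would mainly set the barrier. It thought a simple primary alkyl group would give only modest help as it moved to the nitrogen. The forecaster expected the very stable departing fragment to ease the transition state. The forecaster argued that a weak nitrogen-oxygen bond and a ring carbon-oxygen bond would be traded for two new cumulated double bonds. It expected two very stable small molecules to replace the ring and thought the bookkeeping of bond strengths alone should make the step run downhill.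

Now for the numbers, and first the ground rules: barriers are counted from the reactant at its lowest located minimum; unless something else is named they are given in electronic energy, in the gas phase, at ωB97M-V/def2-TZVP//B3LYP-D3(BJ)/def2-SVP. The calculation arrives at a barrier in electronic energy above the reactant at its lowest located minimum at ωB97M-V/def2-TZVP//B3LYP-D3(BJ)/def2-SVP in the gas phase that comes to 42.1 kcal/mol. The blind forecast of 31.0 kcal/mol for the barrier in electronic energy above the reactant at its lowest located minimum at ωB97M-V/def2-TZVP//B3LYP-D3(BJ)/def2-SVP in the gas phase was 11.1 kcal/mol too low. For the overall change, the separated products give a -35.7 kcal/mol reaction energy in electronic energy between the separate, relaxed molecules of the two sides at ωB97M-V/def2-TZVP//B3LYP-D3(BJ)/def2-SVP in the gas phase. The blind forecast of -62.0 kcal/mol for the reaction energy in electronic energy between the separate, relaxed molecules of the two sides at ωB97M-V/def2-TZVP//B3LYP-D3(BJ)/def2-SVP in the gas phase was 26.3 kcal/mol too low.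

Anyone planning around such a figure will ask how much it depends on the method chosen. With the geometries held fixed, the barrier in electronic energy above the reactant at its lowest located minimum in the gas phase, always with the saddle point and the minima on both sides as optimised at B3LYP-D3(BJ)/def2-SVP, comes to 38.5 kcal/mol at B3LYP-D3(BJ)/def2-SVP, 48.9 kcal/mol at M06-2X/6-31G(d), 40.3 kcal/mol at ωB97X-D/6-311+G(d,p), 42.9 kcal/mol at ωB97X-D/def2-TZVP and 42.1 kcal/mol at ωB97M-V/def2-TZVP. Taking the methods one at a time, set against B3LYP-D3(BJ)/def2-SVP, M06-2X/6-31G(d)//B3LYP-D3(BJ)/def2-SVP raises the barrier, counted from the reactant at its lowest located minimum, by 10.3 kcal/mol, both in electronic energy in the gas phase. Next, set against B3LYP-D3(BJ)/def2-SVP, ωB97X-D/6-311+G(d,p)//B3LYP-D3(BJ)/def2-SVP raises the barrier, counted from the reactant at its lowest located minimum, by 1.7 kcal/mol, both in electronic energy in the gas phase. The third comparison is this: set against B3LYP-D3(BJ)/def2-SVP, ωB97X-D/def2-TZVP//B3LYP-D3(BJ)/def2-SVP raises the barrier, counted from the reactant at its lowest located minimum, by 4.4 kcal/mol, both in electronic energy in the gas phase.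

Solvent comes in at the end. For the first medium, going from the gas phase to the SMD (solvation model based on density) continuum model of acetonitrile at B3LYP-D3(BJ)/def2-SVP, in electronic energy, raises the barrier, counted from the reactant at its lowest located minimum, by 1.1 kcal/mol. Then, going from the gas phase to a conductor-like polarizable continuum model of toluene at B3LYP-D3(BJ)/def2-SVP, in electronic energy, moves the barrier, counted from the reactant at its lowest located minimum, by 0.5 kcal/mol, which counts as about the same. Finally, going from the gas phase to the SMD (solvation model based on density) continuum model of toluene at B3LYP-D3(BJ)/def2-SVP, in electronic energy, moves the barrier, counted from the reactant at its lowest located minimum, by 0.6 kcal/mol, which counts as about the same.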